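The question is which bonds change in `C[C@@:4](C=O)([CH3:5])[N+:2](C)(C)[O-:1]>>C[C:4](C=O)=[CH2:5].C[N:2](C)[OH:1]` and what barrier the step has. On C4 of `C[C:4]([CH3:5])(C=O)[N+:2](C)(C)[O-:1]` sit a formyl group, a methyl group, the methyl carbon C5 and the positively charged nitrogen N2. N2 also bears two methyl groups and O1, which carries the formal negative charge, and C5 bears H5 among its three hydrogens. As drawn, from left to right, this step is a Cope elimination. O1 and H5 are joined in the new H5-O1 bond, while H5-C5 breaks and C4-N2 breaks. One molecule gives two. C5-C4 rises to a double bond in `[CH2:5]=[C:4](C)C=O`, where C5 is now a methylene end and C4 has lost its nitrogen. In `C[N:2](C)[OH:1]`, N2 is a neutral nitrogen and O1 bears the former H5.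

Both barriers are electronic energies in the gas phase, counted from the reactant at its lowest located minimum, on geometries from B3LYP-D3(BJ)/def2-SVP. This step's barrier reads 24.7 kcal/mol at M06-2X/def2-TZVP and 24.0 kcal/mol at ωB97M-V/def2-TZVP, a move by -0.7 kcal/mol. The class's own record, 58 steps computed alike: a median move of -0.7 kcal/mol, eight of ten from -1.0 kcal/mol to 0.0 kcal/mol: this step lies inside that span. The barrier at ωB97M-V/def2-TZVP of a next step computed alike is estimated by its barrier at M06-2X/def2-TZVP with the class's median added, give or take 0.7 kcal/mol: the sum lay that near in eight of ten or more of the steps counted. Taken as it is, this step's barrier at M06-2X/def2-TZVP misses the one at ωB97M-V/def2-TZVP by 0.7 kcal/mol; once the median is added the distance is 0.0 kcal/mol (the sum: 24.0 kcal/mol): within the allowance. This step is one of the 58 steps counted.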